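What is the barrier of the step below, given that one saddle point can be quoted as several different numbers?

In `CC(C)/[CH:1]=[N+:4]1/CCC(=O)[N-:9]1.C[N:5]=[CH2:3]>>CC(C)[C@@H:1]1[N:4]2CCC(=O)[N:9]2[CH2:3][N:5]1C`, two bonds have to be made: C1-N5 forms and N9-C3 forms. No drawn bond has to be broken outright; C1-N4 drops to a single bond and N5-C3 drops to a single bond. The formal charges on N4 and N9 are gone in the product. The step drawn here, read from left to right, is a 1,3-dipolar cycloaddition of an azomethine imine to an imine. The transition state of the calculation is endo.

How high does that saddle point stand? How does its height change with the kind of energy? And from where is it counted?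

Unless something else is named, an energy here is an electronic energy at ωB97M-V/def2-TZVP on geometries from B3LYP-D3(BJ)/def2-SVP in the gas phase and a barrier is counted from the separated molecules. On that footing the calculation places an 8.2 kcal/mol barrier at ωB97M-V/def2-TZVP//B3LYP-D3(BJ)/def2-SVP in the gas phase, in electronic energy, above the separated molecules.

Now the kinds of energy, one at a time. Zero-point energy is the vibrational energy that a molecule keeps even at absolute zero. With that term included, the step has a 10.2 kcal/mol barrier at ωB97M-V/def2-TZVP//B3LYP-D3(BJ)/def2-SVP in the gas phase, in electronic energy with zero-point energy, above the separated molecules. Enthalpy comes next, with a 9.3 kcal/mol barrier at ωB97M-V/def2-TZVP//B3LYP-D3(BJ)/def2-SVP in the gas phase, in enthalpy, above the separated molecules. The free energy then stands as a 23.3 kcal/mol barrier at ωB97M-V/def2-TZVP//B3LYP-D3(BJ)/def2-SVP in the gas phase, in free energy (harmonic, 1 atm), above the separated molecules. A separate treatment of the low modes brings a 23.4 kcal/mol barrier at ωB97M-V/def2-TZVP//B3LYP-D3(BJ)/def2-SVP in the gas phase, in free energy (low modes after Grimme, 1 atm), above the separated molecules. The standard state is the last setting to change. For the harmonic treatment, the new state gives a 21.4 kcal/mol barrier at ωB97M-V/def2-TZVP//B3LYP-D3(BJ)/def2-SVP in the gas phase, in free energy (harmonic, 1 M), above the separated molecules. With the low modes treated separately, the step has a 21.5 kcal/mol barrier at ωB97M-V/def2-TZVP//B3LYP-D3(BJ)/def2-SVP in the gas phase, in free energy (low modes after Grimme, 1 M), above the separated molecules.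

Every figure so far starts from the two molecules at infinite distance. The other start gives a 14.8 kcal/mol barrier at ωB97M-V/def2-TZVP//B3LYP-D3(BJ)/def2-SVP in the gas phase, in electronic energy, above the complex of the two partners. From the same start, the free energy comes out as a 17.6 kcal/mol barrier at ωB97M-V/def2-TZVP//B3LYP-D3(BJ)/def2-SVP in the gas phase, in free energy (low modes after Grimme, 1 atm), above the complex of the two partners.

How far apart do the two zeros lie? Counted from the complex of the two partners the barrier in electronic energy at B3LYP-D3(BJ)/def2-SVP in the gas phase is 8.3 kcal/mol higher than counted from the separated molecules. The depth of the complex is no sharp number here: in a double-zeta basis close partners borrow each other's basis functions, and that lowers both the complex and the transition state by a few kcal/mol against the separated molecules.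

Where does the step lead? The path ends at the product `CC(C)[C@H]1N(C)CN2C(=O)CCN12`.

The step shows a -24.0 kcal/mol reaction energy at B3LYP-D3(BJ)/def2-SVP in the gas phase, in electronic energy, between the minima at the two ends of the path.

The same step shows a -27.7 kcal/mol reaction energy at ωB97M-V/def2-TZVP//B3LYP-D3(BJ)/def2-SVP in the gas phase, in electronic energy, between the minima at the two ends of the path.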